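The question is this: by which bonds can `C[Se@:2](=[O:5])[C:1](C)([CH3:6])[CH2:9]CC(F)(F)F` pass a hydrogen to its own oxygen, and how do the rival paths compare at their transition states?

The selenium Se2 carries a methyl group, the oxygen O5 and the carbon C1. C1 in turn carries two methyl groups and a methylene carbon, and that methylene carbon carries a trifluoroethyl group. C1 has no hydrogen of its own, so the hydrogen that reaches O5 must come from a neighbour of C1. Two kinds of neighbour are on offer: a methyl carbon, called C6 below, with H6 as the travelling hydrogen, and the methylene carbon, called C9, with H9. The two methyl groups on C1 are alike as drawn.

The methyl hydrogen path is drawn as `C[Se@:2](=[O:5])[C:1](C)(CCC(F)(F)F)[CH3:6]>>C[Se:2][OH:5].C[C:1](CCC(F)(F)F)=[CH2:6]`. Here H6-O5 forms, H6-C6 breaks and C1-Se2 breaks, and C6-C1 rises to a double bond while Se2-O5 drops to a single bond. The products are `C[Se]O` and the terminal alkene `C=C(C)CCC(F)(F)F`. The methylene hydrogen path is drawn as `C[Se@:2](=[O:5])[C:1](C)(C)[CH2:9]CC(F)(F)F>>C[Se:2][OH:5].C[C:1](C)=[CH:9]CC(F)(F)F`. Here H9-O5 forms, H9-C9 breaks and C1-Se2 breaks, and C9-C1 rises to a double bond while Se2-O5 drops to a single bond. Its products are `C[Se]O` again and the trisubstituted alkene `CC(C)=CCC(F)(F)F`. So the two paths make and break the same kinds of bond, and they part at the carbon that gives up its hydrogen.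

One would expect the trisubstituted alkene to help the methylene hydrogen path. A transition state with double-bond character should feel part of that product's stability. The forecaster reasoned that the selenium and the travelling hydrogen would have to sit nearly eclipsed across the carbon-carbon bond. At C9 that eclipsing should push the chain and the remaining hydrogen toward the two methyl groups on C1. At C6 only hydrogens would be involved, so the arrangement should cost much less. The forecaster judged that this penalty would outweigh the gain from the alkene. The forecaster thought that the double bond would still be incomplete at the transition state. The forecaster expected that the methyl hydrogen path would have the lower barrier.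

What follows is electronic energy at ωB97M-V/def2-TZVP on geometries from B3LYP-D3(BJ)/def2-SVP in the gas phase, with each barrier counted from the reactant at its lowest located minimum, wherever nothing else is named. The blind forecast that the methyl hydrogen path would have the lower barrier does not hold: the barrier in electronic energy above the reactant at its lowest located minimum at ωB97M-V/def2-TZVP//B3LYP-D3(BJ)/def2-SVP in the gas phase on the methyl hydrogen path, 25.7 kcal/mol, and that on the methylene hydrogen path, 25.1 kcal/mol, are about the same.

To follow each path to its saddle point, the bonds of the travelling hydrogen are the place to look. Charges are IAO charges and bond orders are Wiberg bond orders in the IAO basis, at B3LYP-D3(BJ)/def2-SVP. Take the methyl hydrogen path to begin with. H6-O5 stands at 43% of its change in bond order at the transition state of the methyl hydrogen path, and H6-C6 stands at 45% of its change in bond order. At the transition state of the methyl hydrogen path, H6-C6 and H6-O5 are about equally far along.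

The methylene hydrogen path poses those questions for H9. H9-O5 stands at 41% of its change in bond order at the transition state of the methylene hydrogen path, and H9-C9 stands at 43% of its change in bond order. H9-C9 and H9-O5 are about equally far along at the transition state of the methylene hydrogen path, and C1-Se2 and H9-C9 are about equally far along at the transition state of the methylene hydrogen path. For the place of the saddle point along each path, the transition state is central in both paths.

Now the verdict on the two barriers: the barrier in electronic energy above the reactant at its lowest located minimum at ωB97M-V/def2-TZVP//B3LYP-D3(BJ)/def2-SVP in the gas phase of the methylene hydrogen path and that of the methyl hydrogen path lie 0.6 kcal/mol apart, which counts as about the same. The methylene hydrogen path and the methyl hydrogen path lie too close to name a winner.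

What of the remaining bond and the heavy atoms at the centre of the reaction? The two paths are about the same in the share of its change in bond order that C1-Se2 has made, the charge on C1, the charge on Se2 and the charge on O5, all at the transition state.

The atoms of the bond being broken come next. The methyl hydrogen path has C6 with a charge of -0.44 e at the transition state of the methyl hydrogen path, beside H6 with a charge of 0.22 e. The methylene hydrogen path has C9 with a charge of -0.29 e at the transition state of the methylene hydrogen path, beside H9 with a charge of 0.22 e.

The two alkenes lead to the question of the overall energy of each reaction. The methyl hydrogen path comes to a reaction energy on the methyl hydrogen path of 2.3 kcal/mol in electronic energy between the separate, relaxed molecules of the two sides at ωB97M-V/def2-TZVP//B3LYP-D3(BJ)/def2-SVP in the gas phase. The methylene hydrogen path comes to a reaction energy on the methylene hydrogen path of 1.3 kcal/mol in electronic energy between the separate, relaxed molecules of the two sides at ωB97M-V/def2-TZVP//B3LYP-D3(BJ)/def2-SVP in the gas phase.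

A second pair of barriers remains: the barrier in electronic energy above the reactant at its lowest located minimum at B3LYP-D3(BJ)/def2-SVP in the gas phase on the methyl hydrogen path, 18.1 kcal/mol, and that on the methylene hydrogen path, 17.3 kcal/mol, are about the same.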